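Which groups sit on the reacting atoms of `C[C:6](=O)[N:9](C)/[C:1](C)=[N:5]/c1ccc([N+](=O)[O-])cc1>>C[C:6](=O)[N:5](c1ccc([N+](=O)[O-])cc1)/[C:1](C)=[N:9]/C`? N9 bears a methyl group and an acetyl group, whose carbonyl carbon is C6, and a single bond joins N9 to C1. C1 bears a methyl group of its own and a double bond to N5. N5 bears a phenyl ring with a nitro group in the para position.

As drawn, from left to right, this step is a 1,3-shift of an acyl group between the two nitrogens of an amidine.

Which atoms take part? N9, C1 and N5 make a chain with C1 in the middle, and C6 stands on the N9 end of that chain in the reactant. The two nitrogens differ as drawn: N9 carries a methyl group and N5 the aryl ring.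

Which bonds change? C6-N5 forms and C6-N9 breaks, so the acetyl group passes from one end of the chain to the other. N9-C1 rises to a double bond, and C1-N5 drops to a single bond. All four of these bonds end at C6 or C1.

What stays as it was? C6 keeps its methyl group and its double bond to oxygen, and C1 keeps its methyl group and stays bonded to both nitrogens. The methyl group on N9 and the aryl ring on N5 stay on their atoms. Formal charges stand on the nitro group alone, on both sides, and the two structures are isomers.

What is new in the product? N5 now bears the acetyl group beside its aryl ring, with three single bonds, and N9 bears its methyl group and the double bond to C1.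

Electronic energies in the gas phase, barriers from the reactant at its lowest located minimum; both levels on geometries from B3LYP-D3(BJ)/def2-SVP.

Between B3LYP/def2-SVP and B3LYP-D3(BJ)/def2-SVP this step's barrier moves by -0.2 kcal/mol: from 30.5 kcal/mol to 30.3 kcal/mol. Of its class 49 steps are computed alike: for them that move has a median of +0.1 kcal/mol, and eight of ten lie between -0.8 kcal/mol and +0.8 kcal/mol: this step lies inside that span. The class's median move, +0.1 kcal/mol, is small: what counts on a next step of this class computed alike is the allowance: the barrier at B3LYP/def2-SVP with the median added came within 0.9 kcal/mol of the barrier at B3LYP-D3(BJ)/def2-SVP in eight of ten or more of these steps. On this step itself 30.5 kcal/mol with the median added gives 30.6 kcal/mol, 0.3 kcal/mol from the 30.3 kcal/mol at B3LYP-D3(BJ)/def2-SVP: within that allowance; taken as it is, the barrier at B3LYP/def2-SVP misses that at B3LYP-D3(BJ)/def2-SVP by 0.2 kcal/mol; this step is itself among the 49 steps counted.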